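Labelled atoms mark the bonds to be made and broken in `CC[S:8]C.O=[N+]([O-])c1cccc([C:9](=[O:6])[O:3][OH:4])c1>>CC[S@@:8](C)=[O:4].O=[N+]([O-])c1cccc([C:9]([OH:6])=[O:3])c1`: S8-O4 and H4-O6 form, while O4-H4 and O4-O3 break. The step drawn here, read from left to right, is an oxidation of a sulfide or thiophene at sulfur by a peracid. The sulfide partner, `CC[S:8]C`, is ethyl methyl sulfide: S8 carries an ethyl group and a methyl group and is bonded to no oxygen. The oxidant, `[O:6]=[C:9]([O:3][OH:4])c1cccc([N+](=O)[O-])c1`, is a peracid built on a benzene ring, a six-membered ring of carbon atoms with two substituents meta to each other. One substituent is a nitro group, drawn with a positive formal charge on nitrogen and a negative formal charge on one oxygen; no bond of that group is on the list of changes. The other substituent holds all the reacting atoms of the oxidant. C9 is attached to the ring and bears O6 by a double bond and O3 by a single bond. O3 is joined in turn to O4, and O4 carries H4 at the end of the chain. O4 is therefore bonded to O3 and H4 alone, and the step takes both of these bonds from it. Both reactants are neutral overall, and so are both products. The right-hand side shows the sulfoxide `CC[S@@:8](C)=[O:4]` and the carboxylic acid `[O:3]=[C:9]([OH:6])c1cccc([N+](=O)[O-])c1`. S8 now bears O4, drawn as a double bond, and its configuration is specified in the drawing. O3-C9 rises to a double bond, C9-O6 drops to a single bond, and O6 now bears the former H4. The geometries come from B3LYP-D3(BJ)/def2-SVP; the barriers, electronic energies in the gas phase, count from the complex of the two partners. Counted from the separated molecules this step's barrier at B3LYP-D3(BJ)/def2-SVP is 0.8 kcal/mol: the two first bind to a complex 11.4 kcal/mol below them, and it is from that complex that the climb to the saddle point starts; so the barriers here count from it. The depth of the complex is no sharp number here: in a double-zeta basis close partners borrow each other's basis functions, and that lowers both the complex and the transition state by a few kcal/mol against the separated molecules. This step's barrier reads 12.2 kcal/mol at B3LYP-D3(BJ)/def2-SVP and 8.8 kcal/mol at B3LYP-D3(BJ)/def2-TZVP, a move by -3.4 kcal/mol. Of its class 75 steps are computed alike: for them that move has a median of -3.3 kcal/mol, and eight of ten lie between -4.7 kcal/mol and -2.0 kcal/mol: this step lies inside that span. For a next step of this class computed alike: add the class's median to the barrier at B3LYP-D3(BJ)/def2-SVP and allow for 1.4 kcal/mol: in eight of ten or more of these steps the sum lay that near the barrier at B3LYP-D3(BJ)/def2-TZVP. On this step itself 12.2 kcal/mol with the median added gives 8.9 kcal/mol, 0.1 kcal/mol from the 8.8 kcal/mol at B3LYP-D3(BJ)/def2-TZVP: within that allowance; taken as it is, the barrier at B3LYP-D3(BJ)/def2-SVP misses that at B3LYP-D3(BJ)/def2-TZVP by 3.4 kcal/mol; this step is itself among the 75 steps counted.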